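Student: If the five-membered ring of `Nc1c[nH]c(O)c1N` closes across itself to give `NC1=C(N)C2(O)NC12`, where on the path does the transition state lie, and how high is it?

Tutor: Start with what the drawing shows. The reactant `N[c:5]1[c:1](N)[c:6](O)[nH][cH:2]1` is a five-membered ring of four carbons and one nitrogen. C6 and C2 are the two carbons on either side of the ring nitrogen. C6 bears a hydroxy group, C2 bears only a hydrogen. The other two ring carbons, C1 and C5, each bear an amino group. In the product `N[C:5]1=[C:1](N)[C:6]2(O)N[CH:2]12` a new bond C6-C2 forms across the ring. That makes a three-membered ring of C6, C2 and the nitrogen, joined along the C6-C2 edge to a four-membered ring of C6, C1, C5 and C2. No atom leaves and no hydrogen moves.

What would one expect from these structures alone? The forecaster reasoned that the flat conjugated ring would give up all of its special stabilisation as C6 and C2 become tetrahedral. It reasoned further that the bicyclic product should lie at very high energy. The forecaster inferred that the transition state should stand toward the product side. The forecaster thought the amino groups would ease the cost slightly, and it thought the hydroxy group would help very little. With only a single bond to make, it expected one smooth ascent with no intermediate, and it expected a barrier somewhat above the product's energy.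

Now walk along the path and keep your eye on the distance between C6 and C2. Two conventions come with the numbers. For the energies, what follows is electronic energy at B3LYP-D3(BJ)/def2-SVP in the gas phase wherever nothing else is named, with each barrier counted from the minimum at the reactant end of the path. For the bonding, the bond orders are of Wiberg's kind, in the IAO basis.

Look at the two carbons near the start of the stretch: at 7% of the stretch of the path in which the bonds change the electronic energy at B3LYP-D3(BJ)/def2-SVP in the gas phase is 79.7 kcal/mol above the minimum at the reactant end of the path, with C6-C2 at 2.10 Å (bond order 0.20).

Next, ask where the top is. The calculation finds that the transition state lies at 41% of the stretch of the path in which the bonds change. On the position of the transition state: the blind forecast that the transition state would be late does not hold: judged by how far the bond changes have come, the transition state is central.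

How high is that top? The calculation gives a barrier of 83.3 kcal/mol in electronic energy above the minimum at the reactant end of the path at B3LYP-D3(BJ)/def2-SVP in the gas phase. On the same geometries, the second method gives a barrier of 80.6 kcal/mol in electronic energy above the minimum at the reactant end of the path at ωB97M-V/def2-TZVP//B3LYP-D3(BJ)/def2-SVP in the gas phase. On the height: the blind forecast of 72.0 kcal/mol for the barrier in electronic energy above the minimum at the reactant end of the path at B3LYP-D3(BJ)/def2-SVP in the gas phase came out 11.3 kcal/mol too low.

Then go past the top and look again at the same pair of carbons on the product side: at 74% of the stretch of the path in which the bonds change the electronic energy at B3LYP-D3(BJ)/def2-SVP in the gas phase is 78.4 kcal/mol above the minimum at the reactant end of the path, with C6-C2 at 1.68 Å (bond order 0.74).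

What remains is the course of the path as a whole: the blind forecast that the path would run in one stage holds: the path runs in one stage.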